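Let us look at the two molecules before any energy is named. In `CC(=O)[N-:2][N+:6](C)=[CH2:3]` the reacting atoms are N2, N6 and C3. N2 carries the formal negative charge and sits next to the acetyl group. N6 carries the formal positive charge and a methyl group, and it is drawn with a double bond to the methylene end C3. In `CO/[CH:1]=[CH:7]/C` the double bond runs between C1 and C7. C1 bears the methoxy group and C7 bears a methyl group.

What has to happen for these two to give `CO[C@@H:1]1[CH2:3][N:6](C)[N:2](C(C)=O)[C@H:7]1C`? C3-C1 forms and N2-C7 forms. C3-N6 drops to a single bond, and C1-C7 drops to a single bond as well. The product as drawn holds a five-membered ring with two neighbouring nitrogen atoms, the methoxy group on C1 and the methyl group on C7. The saddle point located for this step has the exo shape. Endo and exo go by the alkene's methyl group here, and not by its ether group.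

Now you need a convention before you can speak of heights, and here it is: the level is B3LYP-D3(BJ)/def2-SVP in the gas phase and the energies are given in electronic energy, unless something else is named; a barrier is counted from the separated molecules. All structures come from that one optimisation, the saddle point as well as the minima on both sides, and every other level is a single point on them.

So what is open? How far does the barrier of this step differ when you read it at another level? And what does each level give for the barrier itself?

Take the shifts before the barriers, one level after the other. For the Minnesota level with the triple-zeta basis set, in electronic energy in the gas phase, the change from B3LYP-D3(BJ)/def2-SVP to M06-2X/def2-TZVP//B3LYP-D3(BJ)/def2-SVP raises the barrier, counted from the separated molecules, by 6.7 kcal/mol. You then turn to the other hybrid, which keeps the basis set of the geometry, and in electronic energy in the gas phase, the change from B3LYP-D3(BJ)/def2-SVP to PBE0-D3(BJ)/def2-SVP//B3LYP-D3(BJ)/def2-SVP moves the barrier, counted from the separated molecules, by 0.7 kcal/mol, which counts as about the same.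

And the barriers themselves, in the same order of levels? For this saddle point, keeping the structures of the saddle point and of the minima on both sides as B3LYP-D3(BJ)/def2-SVP gave them, the barrier in electronic energy above the separated molecules in the gas phase is 9.7 kcal/mol at B3LYP-D3(BJ)/def2-SVP, 16.4 kcal/mol at M06-2X/def2-TZVP and 9.1 kcal/mol at PBE0-D3(BJ)/def2-SVP.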